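The bromo member: `O=[C:4]=[CH:3]Br.COC(=O)[CH:2]=[O:1]>>COC(=O)[C@@H:2]1[C@H:3](Br)[C:4](=O)[O:1]1`. The chloro member: `O=[C:4]=[CH:3]Cl.COC(=O)[CH:2]=[O:1]>>COC(=O)[C@H:2]1[C@@H:3](Cl)[C:4](=O)[O:1]1`.

The pair shown is made of two reactions of a single class: from left to right as drawn, a [2+2] cycloaddition of a ketene with a carbonyl compound to a beta-lactone each time.

One group separates the two structures: a bromine in the bromo member, a chlorine in the chloro member. The left-hand side of each member has two molecules. One is the ketene, with C3 double-bonded to C4 and C4 double-bonded to an oxygen; C3 also bears one hydrogen. The other is the carbonyl compound, an aldehyde whose C2 is double-bonded to O1 and bears the methyl ester group. The right-hand side has one molecule, the beta-lactone, built on a four-membered ring. Its ring atoms are bonded in the sequence C2, C3, C4, O1, with O1 bonded back to C2. In both members, two bonds are new on the right-hand side: C3-C2 forms and C4-O1 forms. C3-C4 drops to a single bond, and C2-O1 drops to a single bond. The halogen stands directly on an atom whose bonds change, C3, on both sides: on the left-hand side at the ketene's outer carbon, double-bonded to C4, and on the right-hand side on a ring carbon bonded to both C2 and C4.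

The level B3LYP-D3(BJ)/def2-SVP and electronic energy are common to the four reaction energies; in the solvent model no structure is relaxed again: reactants and products stand as optimised in the gas phase; for both members the reaction energy is taken between the separate, relaxed molecules of the two sides, right-hand side less left-hand side; which member has the lower, that is the more negative, reaction energy is said only for differences above 1.0 kcal/mol.

The bromo member's reaction energy in the gas phase amounts to -38.3 kcal/mol, the chloro member's to -40.1 kcal/mol, so that the chloro member lies 1.8 kcal/mol lower.

In a conductor-like polarizable continuum model of acetonitrile the bromo member shows a reaction energy of -39.0 kcal/mol, the chloro member one of -40.8 kcal/mol: a difference of 1.8 kcal/mol, and the chloro member lies lower.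

Run the chloro member's reaction forwards and the bromo member's backwards, on paper: the energy of that exchange is the chloro member's reaction energy less the bromo member's.

Putting the conductor-like model of acetonitrile in place of the gas phase shifts the bromo member's reaction energy by -0.7 kcal/mol and the chloro member's by -0.7 kcal/mol: the difference stays at -1.8 kcal/mol, the same to the tenth.

From 357 reactions of this class 461 pairs were formed and counted: signs aside, the median is 0.5 kcal/mol for a reaction energy's shift and 0.3 kcal/mol for a difference's change, and 0.8 kcal/mol bounds the change in eight pairs out of ten; a lower member can be named in the gas phase in 393 pairs: in the conductor-like model of acetonitrile the same member is lower in 383, the other in none, and the call is too close in 10; this pair is part of that count.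

If the pair is a new one of this class, the difference in the conductor-like model of acetonitrile can be put equal to the one in the gas phase, a rule that is off by 0.8 kcal/mol or less eight times out of ten; in 383 of the 393 ranked pairs the lower member stays the same; one reaction energy alone shifts by 0.5 kcal/mol in the median, more than the 0.3 kcal/mol of a difference but short of double; the 0.8 kcal/mol reflects how the differences scatter, not how accurate the continuum model is.

The rule holds exactly here: the difference is the same to the tenth at both settings; the ranking is the same both times: the chloro member lies lower in the gas phase and in the conductor-like model of acetonitrile.

How often such an estimate holds was counted on some computed cases of the class; for further cases it may hold less often.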